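`Cc1ccc2c(c1NC(=O)c1ccccc1)OCC[C:8]2=[O:1].[MnH:4]<-1<-2(<-[P:6](C)(C)CC[NH:5]1CC[P:3]2(C)C)(<-[C-]#[O+])<-[C-]#[O+]`

Both sides of the step keep the fused ring frame of the ketone, its methyl group and its benzamide group, and the manganese keeps every ligand apart from the hydride H4. Here is the step, a chromanone meeting a manganese hydride pincer complex: `Cc1ccc2c(c1NC(=O)c1ccccc1)OCC[C:8]2=[O:1].[MnH:4]<-1<-2(<-[P:6](C)(C)CC[NH:5]1CC[P:3]2(C)C)(<-[C-]#[O+])<-[C-]#[O+]>>Cc1ccc2c(c1NC(=O)c1ccccc1)OCC[C@@H:8]2[O-:1].[Mn+:4]<-1<-2(<-[P:6](C)(CC[NH:5]2CC[P:3]1(C)C)C)(<-[C-]#[O+])<-[C-]#[O+]`. The step is the shift of a hydride from a pincer complex of manganese to a carbonyl group, as far as the ion pair. In the ketone, a benzene ring is fused to an oxygen-containing ring, and the benzamide nitrogen sits on the aromatic carbon beside the ring ether oxygen. H4 sits on Mn4, and C8 carries O1 as a ketone. The ligands of Mn4 at the start include two carbon monoxide ligands and an amine pincer with two dimethylphosphino arms. The amine nitrogen N5 carries H5 and links both phosphorus arms through ethylene bridges. The origin of both geometries and energies is OrbMol v2, a neural network potential. In the drawing C8-H4 forms, and Mn4-H4 breaks. The two molecules make up a single complex at the start, and the complex was computed as a singlet at all three points. In the product form, C8 carries O1, the former H4, the aromatic ring and a ring methylene group. Though it is not drawn, at the end H4 is still held by Mn4 as well. The step ends at an ion pair, in which O1 is held by H5 on N5.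

The forecaster was given the drawing, the kind of step, the method and a note on the starting form, but no number. The forecaster judged H4 a good hydride donor, because both phosphine arms and the amine pushed density onto an electron-rich metal while the carbonyl ligands only partly offset them, and it noted that the methyl groups on phosphorus left the approach open. It reasoned that H5 could hold O1 by a hydrogen bond in an outer-sphere arrangement, activating the carbonyl, and it expected that contact to strengthen as negative charge built on O1. It rated C8 only a moderate acceptor, as an aryl ketone conjugated with a ring bearing an oxygen donor, and judged that losing this conjugation on reduction raised the barrier somewhat. The forecaster weighed the cost of separating charge in the gas phase and the open site on the product cation against an alkoxide held tightly by H5, by electrostatic attraction and perhaps by the amide hydrogen, which it mistakenly took to be nearby but which lies on the far side of the fused rings, out of reach of O1. It therefore expected a modest barrier and a mildly uphill step, with a fairly late saddle point for an endothermic change. It also reasoned that the hydride travelled along a bent path and that charge separation developed mainly near the end, leaving C8-H4 well short of full bond formation at the transition state.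

Now for what the calculation found. No bond lengths are given for the start and the end, as too few were checked. Start with the atoms in motion. C8-H4 is 1.61 Å at the saddle, and on C8-H4 at the transition state the forecaster said 1.58 Å, which is 0.03 Å too short. At the saddle point Mn4-H4 comes to 1.74 Å, and on Mn4-H4 at the transition state the forecaster offered 1.75 Å, which is 0.01 Å too long. The angle Mn4-H4-C8 is 153° in the transition state. Next comes the oxygen side of the step. O1···H5 reads 1.71 Å in the transition state, and N5-H5 is 1.03 Å in the transition state. At the transition state O1-C8 is 1.25 Å. The pincer frame reads as follows. At the saddle point Mn4-N5 is 2.13 Å, and Mn4-P3 measures 2.25 Å in the transition state. Mn4-P6 measures 2.26 Å at the transition state. OrbMol v2 aims to copy ωB97M-V/def2-TZVPD, and a small network trained at this level on similar steps corrected the electronic energies. Zero-point energy is not part of the electronic energies, while a hydrogen moves in this step. Gas-phase electronic energy is meant, measured from the starting minimum. The hydride shift takes a climb of 10.9 kcal/mol to the saddle point. The start is one located arrangement of the partners, in one conformer, which need not be the lowest. Verdict on that figure: the guess for the barrier, 12.0 kcal/mol, turned out 1.1 kcal/mol too high. The end lies 7.8 kcal/mol above the start, and the guess of 5.0 kcal/mol for the end minus the start came out 2.8 kcal/mol too low. That leaves 3.1 kcal/mol for the reverse step. Only this one step of the cycle was calculated.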